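Which bonds do you have to make and break here? Look at the reaction as drawn: `CC[B@H-:5](C)[N+:1](C)=[CH2:6]>>CC[B:5](C)[N:1](C)[CH3:6]`. You make H5-C6 and you break B5-H5. The step drawn here, read from left to right, is a hydride shift from boron to carbon in the Lewis adduct of a borane and an imine. The step starts from the Lewis adduct of the borane and the imine, and the B-N bond stays; the saddle point and the path are computed here for that adduct alone, in the gas phase. What do you have at the start? B5 bears a formal negative charge and carries four substituents: an ethyl group, a methyl group, H5 and N1. N1 bears a formal positive charge; besides B5 it holds a methyl group and a double bond to C6. C6 is a methylene end with two hydrogens of its own. And the other end of the step? C6-N1 drops to a single bond, and C6, now bearing three hydrogens, is a methyl group on N1. N1 is neutral, and B5, neutral as well, is three-coordinate. On geometries from B3LYP-D3(BJ)/def2-SVP throughout: electronic energies in the gas phase, with barriers from the reactant at its lowest located minimum. Between B3LYP-D3(BJ)/def2-SVP and B3LYP-D3(BJ)/def2-TZVP this step's barrier moves by +0.3 kcal/mol: from 29.3 kcal/mol to 29.6 kcal/mol. The median move among 108 steps of its class computed alike is +0.3 kcal/mol; eight of ten moves range from -0.4 kcal/mol to +0.7 kcal/mol: this step lies inside that span. At +0.3 kcal/mol the class's median move adds little, so the allowance matters most; the barrier at B3LYP-D3(BJ)/def2-TZVP of a next step computed alike is estimated by its barrier at B3LYP-D3(BJ)/def2-SVP with the class's median added, give or take 0.7 kcal/mol: the sum lay that near in eight of ten or more of the steps counted. This step's own barriers, 29.3 kcal/mol at B3LYP-D3(BJ)/def2-SVP and 29.6 kcal/mol at B3LYP-D3(BJ)/def2-TZVP, differ by 0.3 kcal/mol; once the median is added the distance is 0.0 kcal/mol (the sum: 29.6 kcal/mol): within the allowance. This step is one of the 108 steps counted.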